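How far along its path does the saddle point of the step below lie, and where does that place the step among its like?

On the azide `C[Si](C)(C)[N:7]=[N+:2]=[N-:1]` a trimethylsilyl group sits on N7, the nitrogen at one end of the chain N7, N2, N1. N2 in the middle carries the formal positive charge, and N1 at the other end carries the formal negative charge and no substituent. On the alkyne `C[C:9]#[CH:4]` a methyl group sits on C9, and C4 carries only a hydrogen. Silicon is bonded directly to the reacting atom N7, and its three methyl groups stand one atom beyond it. The two ends of the triple bond are therefore distinct, and so are the two ends of the azide chain. The whole step reads `C[Si](C)(C)[N:7]=[N+:2]=[N-:1].C[C:9]#[CH:4]>>C[Si](C)(C)[n:7]1[n:2][n:1][c:9](C)[cH:4]1`.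

The step drawn here, read from left to right, is a 1,3-dipolar cycloaddition of an azide to an alkyne.

Two bonds form, N7-C4 and N1-C9, and they join the two ends of the azide chain to the two ends of the triple bond. The nitrogen that bears silicon, N7, goes to the carbon that bears the hydrogen, and the unsubstituted end, N1, goes to the carbon that bears the methyl group. No bond breaks in this step. Three bonds stay in place and step down in order: N7-N2, N2-N1 and C4-C9. As drawn, N7-N2 and N2-N1 are double bonds of the azide and C4-C9 is the triple bond of the alkyne, and all three end as bonds of the ring.

The product `C[c:9]1[cH:4][n:7]([Si](C)(C)C)[n:2][n:1]1` is a triazole, a ring of five atoms with three nitrogens in a row and two carbons. The trimethylsilyl group stays on N7, the methyl group on C9 and the hydrogen on C4, and C4 stands between N7 and C9 in the ring.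

At the saddle point the reacting atoms N7, N2, N1, C9 and C4 form a ring of five atoms. How far have N7-C4 and N1-C9 come at that point?

Counted from the complex of the two partners, the energies are electronic, at B3LYP-D3(BJ)/def2-SVP in the gas phase; how far a bond has come is measured by the share made of its change in Wiberg bond order from end to end of the path. The barrier comes to 23.2 kcal/mol, the reaction energy to -60.8 kcal/mol. At the saddle point N7-C4 measures 2.15 Å (bond order 0.31) and N1-C9 measures 2.17 Å (bond order 0.31). The 145 steps of its class, computed alike, have a median of 22% for how far the two forming bonds have come at the saddle point, and eight of ten lie between 21% and 24%; here it is 24% on the mean: this step lies at the upper edge of that span, within a point of its end. Of these steps the half with a reaction energy of -66.6 kcal/mol or under has its saddle points at a median of 21%, the other half at 22%: within a point of each other: in this class the two halves do not part; this step is of the less downhill half. Three classes computed alike, in the order of their median reaction energies, each with that median and with the median of how far the bonds have come at its saddle points: this step's class, 145 steps: -66.6 kcal/mol, 22%; a hetero-Diels-Alder reaction of a diene with a heterodienophile, 614 steps: -15.4 kcal/mol, 43%; a 1,3-dipolar cycloaddition of nitrous oxide to an alkene, 71 steps: +0.9 kcal/mol, 42%. Within 2 points of the median of this step's class: there lie eight of ten or more of its steps, and so much a next step of the class has to allow for. At the more reliable ωB97M-V/def2-TZVP the median reaction energy for the 1,3-dipolar cycloaddition of nitrous oxide to an alkene would be about -5 kcal/mol in place of +0.9 kcal/mol, so over half of the steps counted for it are downhill, not uphill.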